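In `[H]/[N:8]=[CH:7]/C=C.C[CH2:6][CH2:1][OH:3]>>[O:3]=[CH2:1].C=C[CH:7]([NH2:8])[CH2:6]C`, a vinyl group sits on the imine carbon C7, which also carries one hydrogen, and the imine nitrogen N8 carries one hydrogen of its own. On the other partner, C6 carries a methyl group and two hydrogens. C1, bonded to C6, carries two hydrogens and the hydroxyl oxygen O3, whose hydrogen is H3. The steps of its class are taken from two public data sets and computed anew: those in which the same pattern of bonds between the same elements forms, breaks and changes in order.

What are the two molecules? One is the parent imine of acrolein, in which the carbon-nitrogen double bond C7-N8 is conjugated with the vinyl group. The other is propanol, a primary alcohol with an unbranched chain of three carbons.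

Which bonds break? Two do: C1-C6, the carbon-carbon bond next to the oxygen-bearing carbon, and O3-H3, the bond of the hydroxyl group.

Which bonds form? Two do: C6-C7 joins the ethyl fragment of the alcohol to the imine carbon, and H3-N8 places the hydroxyl hydrogen on nitrogen. In the same step, C7-N8 drops to a single bond and C1-O3 rises to a double bond. The vinyl group is drawn the same on both sides.

How are the reacting atoms linked at the saddle point? There, C1, O3, H3, N8, C7 and C6 form a ring of six atoms.

What is new at the end? C1 and O3 now make up formaldehyde, a molecule of their own. C7 is a saturated carbon bearing a hydrogen, the vinyl group, an ethyl group and an amino group.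

The geometries come from B3LYP-D3(BJ)/def2-SVP; the barriers, electronic energies in the gas phase, count from the separated molecules. -8.2 kcal/mol: by so much this step's barrier moves from B3LYP/def2-SVP, 63.9 kcal/mol, to B3LYP-D3(BJ)/def2-SVP, 55.7 kcal/mol. Of its class 130 steps are computed alike: for them that move has a median of -6.7 kcal/mol, and eight of ten lie between -8.1 kcal/mol and -5.5 kcal/mol: this step lies under the lower end of that span. What to allow for on a next step of this class computed alike: 1.4 kcal/mol around the barrier at B3LYP/def2-SVP with the class's median added, as in eight of ten or more of these steps. On this step itself 63.9 kcal/mol with the median added gives 57.2 kcal/mol, 1.5 kcal/mol from the 55.7 kcal/mol at B3LYP-D3(BJ)/def2-SVP: outside that allowance; with nothing added the two barriers lie 8.2 kcal/mol apart; this step is one of the 130 steps counted.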